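Question: for the step `O=[CH:1]/[C:9]([OH:10])=[CH:2]\[NH2:6].O=[C:7]=[O:4]>>O=[C:7]([OH:4])[C:9](=[O:10])[CH:2]([CH:1]=O)[NH2:6]`, what does the barrier come to at each level applied to the same set of optimised geometries, and what is the shift of each against the geometry's own level?

Answer. Start with the groups on the reacting atoms. In `O=[CH:1]/[C:9]([OH:10])=[CH:2]\[NH2:6]`, C9 carries the hydroxyl group O10-H10 and the formyl carbon C1, and it is doubly bonded to C2, which bears the amino nitrogen N6. The second molecule, `O=[C:7]=[O:4]`, offers the carbon C7 and the oxygen O4. In the product `O=[C:7]([OH:4])[C:9](=[O:10])[CH:2]([CH:1]=O)[NH2:6]` the formyl group stands on C2, and C9 is a ketone carbon joined to a carboxylic acid group.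

The bond changes can be read from this. C7-C9 forms, which attaches the second molecule to the carbon chain. C9-C1 breaks and C2-C1 forms, so the formyl group moves to the neighbouring carbon. O10-H10 breaks and O4-H10 forms, which hands the hydrogen to the new acid group. C9-O10 rises to a double bond, C2-C9 drops to a single bond, and C7-O4 drops to a single bond.

How high is the saddle point of such a step, and how much does the number move from one level to another? One convention applies throughout: barriers are counted from the separated molecules; unless something else is named they are given in electronic energy, in the gas phase, at B3LYP-D3(BJ)/def2-SVP. The saddle point and the minima on both sides were optimised at B3LYP-D3(BJ)/def2-SVP, and every other level is a single point on those geometries. In the calculation, on the geometries optimised at B3LYP-D3(BJ)/def2-SVP, the saddle point's and those of the minima on both sides, the barrier in electronic energy above the separated molecules in the gas phase comes to 38.6 kcal/mol at B3LYP-D3(BJ)/def2-SVP, 43.5 kcal/mol at B3LYP/def2-SVP and 41.0 kcal/mol at ωB97M-V/def2-TZVP.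

Now the shifts, in the same order of levels. For the level closest in name, going from B3LYP-D3(BJ)/def2-SVP to B3LYP/def2-SVP//B3LYP-D3(BJ)/def2-SVP, in electronic energy in the gas phase, raises the barrier, counted from the separated molecules, by 4.8 kcal/mol. For the remaining level, going from B3LYP-D3(BJ)/def2-SVP to ωB97M-V/def2-TZVP//B3LYP-D3(BJ)/def2-SVP, in electronic energy in the gas phase, raises the barrier, counted from the separated molecules, by 2.4 kcal/mol.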